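`Fc1cc(F)cc([C:9]2=[CH:5][C@@H:7]3O[C@H:4]2[CH:1]=[CH:8]3)c1>>Fc1cc(F)cc(-[c:9]2[cH:5][cH:7]o[cH:4]2)c1.[CH:8]#[CH:1]`

`O=[N+]([O-])[C:9]1=[CH:5][C@@H:7]2O[C@H:4]1[CH:1]=[CH:8]2>>O=[N+]([O-])[c:9]1[cH:5][cH:7]o[cH:4]1.[CH:8]#[CH:1]`

Taken from left to right as drawn, the one reaction is a retro-Diels-Alder loss of an alkyne from a 7-oxanorbornadiene to a furan and so is the other.

One swap separates the two drawings: the group on C9 is a 3,5-difluorophenyl ring in the 3,5-difluorophenyl member and a nitro group in the nitro member. The left-hand side of each reaction holds one molecule, a six-membered carbon ring with an oxygen bridge across it. That oxygen links C4 and C7, and the double bonds of the ring are C5-C9 and C1-C8. The right-hand side holds two molecules: a furan carrying the group, and ethyne. The changes are the same in both members. C7-C8 breaks and C4-C1 breaks, and C1 and C8 are the two carbons of the ethyne, where C1-C8 is drawn as a triple bond. In the furan, C9-C4 rises to a double bond, C7-C5 rises to a double bond, and C5-C9 drops to a single bond. The right-hand side has no bond between atoms that are unbonded on the left. The group sits on C9 on both sides. C9 is an end of C5-C9 and of C9-C4, so the group stands directly on an atom whose drawn bonds change. Neither broken bond touches C9: C4, an end of C4-C1, is its neighbour, and C7, an end of C7-C8, lies further off, with C5 in between.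

The structures of reactants and products were optimised once, at B3LYP-D3(BJ)/def2-SVP, and their harmonic frequencies come from that level too; one definition serves both members: right-hand side less left-hand side, taken between the separate, relaxed molecules of the two sides; two reaction energies within 1.0 kcal/mol of each other are too close to call; otherwise the more negative one is named as the lower; the reaction energies compared come from the single level B3LYP-D3(BJ)/def2-SVP, for the gas phase; free energy is meant at 298.15 K, with each molecule as an ideal gas at 1 atm; two product molecules have more free motion than the one reactant had, and only the free energy counts that gain of entropy.

Taken in electronic energy, the reaction energy is 15.1 kcal/mol in the 3,5-difluorophenyl member's case and 14.0 kcal/mol in the nitro member's: a difference of 1.1 kcal/mol, and the nitro member lies lower.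

The 3,5-difluorophenyl member has a reaction energy of 0.0 kcal/mol in free energy, the nitro member one of -0.8 kcal/mol; the two differ by 0.8 kcal/mol: too close to call.

The difference, the nitro member's reaction energy less the 3,5-difluorophenyl member's, is itself a reaction energy: that of a formal exchange, the nitro member's reaction run forwards and the 3,5-difluorophenyl member's run backwards.

From electronic energy to free energy, -15.1 kcal/mol is the shift of the 3,5-difluorophenyl member's reaction energy and -14.8 kcal/mol that of the nitro member's; with its sign, the difference is -1.1 kcal/mol before and -0.8 kcal/mol after the change, 0.3 kcal/mol apart.

The count for this class covers 202 pairs built from 157 reactions: 0.3 kcal/mol is the median size of a difference's change, 15.3 kcal/mol that of a reaction energy's shift; in eight pairs out of ten the change is 1.3 kcal/mol or less; ranking is possible in electronic energy for 108 pairs: in free energy the ranking comes out the same in 94, opposite in none, too close to call in 14; that count includes this pair.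

If the pair is a new one of this class, estimate the difference in free energy by the one in electronic energy; eight times out of ten the two lie within 1.3 kcal/mol; in 94 of the 108 ranked pairs the lower member stays the same; for a single reaction energy the median shift is 15.3 kcal/mol, two times the difference's 0.3 kcal/mol or more; the 1.3 kcal/mol reflects how the differences scatter, not how accurate the harmonic treatment is.

For this pair the rule is off by 0.3 kcal/mol, a miss within the 1.3 kcal/mol that covers eight pairs in ten; and a ranking is possible in electronic energy (the nitro member lower) but not in free energy.

How often such an estimate holds was counted on some computed cases of the class; for further cases it may hold less often.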